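On both sides of the step the same atoms stay joined to the same atoms, and one drawing serves for the outset and the finish alike. Our pair is case A, `c1(-c2c(C#N)c(n[c:6]([NH:3][C:1](c3ccc[o:4]3)=[O:2])n2)-c2ccccc2)ccccc1`, and case B, `C(=C\c1ccc(cc1)[C@@H]1[C@@H:8]([C:10]([NH:9][c:12]2cccnc2)=[O:11])CN(C)C1)/C(=O)Nc1ccccc1N`. Each shows a rotation about the bond from carbon to nitrogen in an N-aryl amide. At the moving part we read the same unit twice: a carbonyl carbon joined to a nitrogen, and that nitrogen carrying one hydrogen and one aromatic ring carbon. In case A the unit is O2, C1, N3, H3 and C6; in case B it is O11, C10, N9, H9 and C12. Both geometries and energies come from OrbMol v2, which is a neural network potential.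

The differences begin one bond out from the axis. In case A, C1 holds a furan ring through the carbon beside O4, and C6 lies in a pyrimidine ring between both ring nitrogens; that ring also carries a nitrile and phenyl rings, all away from C6. In case B, C10 holds C8, a saturated carbon of a pyrrolidine ring with a methyl group on its nitrogen, and C12 lies in a pyridine ring with one carbon between it and the ring nitrogen. The pyrrolidine carbon beside C8 carries a benzene ring, which leads through a carbon-carbon double bond to a second amide and an aminophenyl group, several bonds from the axis. We note the contrast: an aromatic neighbour at the carbonyl carbon in case A, a saturated one in case B; an aromatic carbon flanked by nitrogens in case A, flanked by carbons in case B.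

We take case A first. At the outset C6 of case A stands on the side of O2, and at the finish H3 does. What becomes of the axis on the way? At the top C1-N3 of case A comes to 1.44 Å; it is 1.39 Å at the outset and 1.39 Å at the finish. How far does H3 travel from the furan oxygen? At the outset the distance H3···O4 of case A is 2.2 Å, at the top 2.8 Å, at the finish 3.7 Å. Values are gas-phase electronic energy, counted from the starting form. We reach a saddle point 9.1 kcal/mol above the start for case A. A single starting conformer stands behind each barrier. The end of case A lies at 0.9 kcal/mol against the start, which counts as level. OrbMol v2 was fitted to ωB97M-V with def2-TZVPD.

Now we turn to the pyrrolidine amide. C12 and H9 of case B trade places: C12 is on the side of O11 at the outset, H9 at the finish. C10-N9 of case B reads 1.45 Å at the top, against 1.37 Å at the outset and 1.37 Å at the finish. Does anything else move? C8-C10 of case B turns as well on the way, and the group joined through N9-C12 of case B turns as well. The climb ends at a saddle point 16.1 kcal/mol above the start for case B. End minus start of case B is 0.3 kcal/mol, too little to call one the lower. One saddle point was found per molecule, and more may exist. Which top sits further up? The barrier of case B is 7.0 kcal/mol higher than that of case A. Our pair shares the amide unit and parts company at every group around it: furan against pyrrolidine, pyrimidine against pyridine. These are different molecules, so a gap in barrier need not come from the axis alone.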